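Looking at `CC[N:3]=[N+:5]=[N-:9].COC(=O)C[C:6]#[CH:1]>>CC[n:3]1[n:5][n:9][cH:1][c:6]1CC(=O)OC`, the forecaster reasoned that the two substituents would end up side by side, on N3 and on C6. Let us keep that thought on the board while we read the drawing slowly. The step drawn here, read from left to right, is a 1,3-dipolar cycloaddition of an azide to an alkyne. Partner A is `CC[N:3]=[N+:5]=[N-:9]`, which bears N3, N5 and N9, and partner B is `[CH:1]#[C:6]CC(=O)OC`, which bears C1 and C6.

What can we read off without any calculation? N3 carries the ethyl group and N9 is the terminal nitrogen. C6 carries the methylene group that leads to the ester, and C1 carries the hydrogen. Two new bonds form, N3-C6 and N9-C1. The drawn product is a ring of five atoms, with N5 between N3 and N9 and with C1 joined to C6.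

Now back to the forecaster, who had only this drawing to work from. The forecaster reasoned that N3-C6 should be the longer of the two forming bonds at the transition state, with a substituent at each of its ends. It expected N9-C1 to be the shorter, joining the small terminal nitrogen to the unsubstituted alkyne carbon. For the barrier, the forecaster reasoned that the methylene spacer would insulate the ester from the triple bond. It judged that neither the ester nor the ethyl group would do much to lower the barrier. The forecaster argued that the partners would have to give up pi bonding before the new sigma bonds paid it back. The forecaster reasoned that the product should lie far below the reactants. It expected the forming bonds to be still long and the reactants to be only slightly bent from linearity. The transition state should therefore lie on the early side.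

Now we turn to the calculation and walk to the saddle point, taking the contact with the substituents at its ends. The optimised structure has an N3-C6 distance of 2.22 Å at the transition state, and the forecast of 2.30 Å for N3-C6 is 0.08 Å longer than the calculated value and counts as a hit. We move across the new ring to its terminal atoms, where the saddle point has an N9-C1 distance of 2.13 Å. The forecast of 2.15 Å for N9-C1 is 0.02 Å longer than the calculated value and counts as a hit. For scale, we write up an N3-C6 distance of 1.36 Å at the product end of the path and an N9-C1 distance of 1.36 Å.

Next we want energies, and we should agree on how to count them. Unless something else is named, barriers are counted from the complex of the two partners and given in electronic energy, in the gas phase, at ωB97M-V/def2-TZVP//B3LYP-D3(BJ)/def2-SVP. Let us look at the frontier orbitals of the two molecules. Partner A offers the HOMO of partner A at -7.0 eV at B3LYP-D3(BJ)/def2-SVP and the LUMO of partner A at -0.7 eV at B3LYP-D3(BJ)/def2-SVP. Partner B offers the HOMO of partner B at -7.3 eV at B3LYP-D3(BJ)/def2-SVP and the LUMO of partner B at 0.0 eV at B3LYP-D3(BJ)/def2-SVP. Pairing them across the two molecules, the gap from the HOMO of partner B to the LUMO of partner A at B3LYP-D3(BJ)/def2-SVP, 6.6 eV, is smaller than the gap from the HOMO of partner A to the LUMO of partner B at B3LYP-D3(BJ)/def2-SVP, 7.0 eV.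

What does it cost to bring the two molecules into the shape they have at the saddle point? The electronic distortion energy of partner A at B3LYP-D3(BJ)/def2-SVP in the gas phase, 18.7 kcal/mol, is larger than that of partner B, 8.9 kcal/mol. Setting the pay-back beside those costs, the 18.7 kcal/mol of electronic energy to distort partner A, the 8.9 kcal/mol of electronic energy to distort partner B and the electronic interaction energy of -16.7 kcal/mol between them add up to the barrier of 10.9 kcal/mol in electronic energy above the separated molecules at B3LYP-D3(BJ)/def2-SVP in the gas phase. The climb that concerns us is a 24.1 kcal/mol barrier at ωB97M-V/def2-TZVP//B3LYP-D3(BJ)/def2-SVP in the gas phase, in electronic energy, above the complex of the two partners; the blind forecast of 26.0 kcal/mol for the barrier in electronic energy above the complex of the two partners at ωB97M-V/def2-TZVP//B3LYP-D3(BJ)/def2-SVP in the gas phase lies 1.9 kcal/mol over the calculated value and counts as a hit. Past the saddle point comes a reaction energy of -70.5 kcal/mol at ωB97M-V/def2-TZVP//B3LYP-D3(BJ)/def2-SVP in the gas phase, in electronic energy, between the minima at the two ends of the path.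

The question left on the board is how far the bonds have come at the saddle point. Charges are IAO charges and bond orders are Wiberg bond orders in the IAO basis, at B3LYP-D3(BJ)/def2-SVP. We write up the new bonds as a bond order of 0.26 for N3-C6 at the transition state and a bond order of 0.33 for N9-C1. Inside the partners we read a bond order of 1.47 for N3-N5, a bond order of 2.10 for N5-N9 and a bond order of 2.53 for C6-C1. Taking the new bonds one at a time, N3-C6 has covered 21% of the way to its product bond order, and N9-C1 has covered 24% of the way to its product bond order. At the transition state, N9-C1 and N3-C6 are about equally far along, and the calculation reports a synchronicity of 0.94 at the transition state. Along the path the bonds change in one stage. The two forming bonds have made 22% of their change in bond order on average at the transition state. On the look of the saddle point, the blind forecast that the transition state would be early holds: this is an early transition state.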